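The reaction `C[B:9](C)[C@H:1]1[CH:8]=[CH:6][CH:7]=[C:5]1c1ccccc1F>>C[B:9](C)[C@@:5]1(c2ccccc2F)[CH:1]=[CH:8][CH:6]=[CH:7]1` makes one bond and breaks one: B9-C5 forms and B9-C1 breaks. The step drawn here, read from left to right, is a [1,5]-sigmatropic shift of a boryl group around a cyclopentadiene ring. The reactant is a cyclopentadiene, a carbon ring of five atoms. Read around the ring, the atoms run C1, C8, C6, C7, C5, and C5 closes the ring onto C1. C1 is the one saturated ring carbon and a stereocentre as drawn: it carries a hydrogen and the dimethylboryl group, and its ring neighbours are C8 and C5. The boron atom B9 is three-coordinate, with two methyl groups and C1 as its three partners. C5 is an alkene carbon that carries no hydrogen; its substituent is a phenyl ring with a fluorine atom ortho to the point of attachment. C8, C6 and C7 each carry one hydrogen. The diene of the reactant has its double bonds at C6-C8 and C5-C7, and the single bond C7-C6 joins them. C5 stands directly next to C1 in the ring, and the new bond to boron lies at that adjacent carbon. Four ring bonds change their order in the same step. C1-C8 rises to a double bond, and C7-C6 rises to a double bond. C5-C7 drops to a single bond, and C6-C8 drops to a single bond. The product holds a rearranged diene, with its double bonds at C1-C8 and C7-C6. Its saturated ring carbon is C5, which now bears both the dimethylboryl group and the fluorophenyl group, and C1 is now an alkene carbon bearing its hydrogen. Counted from the reactant at its lowest located minimum; in this class one molecule passes through the saddle point; all at B3LYP-D3(BJ)/def2-SVP, geometries and harmonic frequencies too, as an ideal gas at 298.15 K and 1 atm. The Gibbs free energy of activation is the electronic barrier plus the changes in zero-point energy and thermal enthalpy, plus the entropy term, which is minus the temperature times the change in entropy. The barrier goes from 10.1 kcal/mol in electronic energy to 11.1 kcal/mol in free energy: by +1.0 kcal/mol. One molecule keeps its translation and nearly all its rotation: the entropy term alone comes to +1.7 kcal/mol. 46 reactions counted for the class: a median correction of +0.8 kcal/mol, four in five between +0.3 kcal/mol and +1.2 kcal/mol; here it lies inside that range. What to try on a further reaction of the class: add 0.8 kcal/mol, allow a margin of 0.5 kcal/mol; at least four cases in five stayed inside that. Here: 10.9 kcal/mol by the sum, 11.1 kcal/mol by the calculation: 0.2 kcal/mol apart, inside the margin.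

How often such an estimate holds was counted on some computed cases of the class; for further cases it may hold less often.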